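Take the step `C[CH:4]=[N+:5]=[N-:1].CC(C)(C)O/[CH:3]=[CH:2]/C>>CC(C)(C)O[C@@H:3]1[C@@H:4](C)[N:5]=[N:1][C@H:2]1C`. On the left, C4 carries a methyl group and one hydrogen and is joined to N5, with N1 at the end of the chain. In the alkene, C3 carries the tert-butoxy group through its oxygen, and C2 carries a methyl group.

What has to change to reach the right-hand side? Two bonds form, C4-C3 and N1-C2. C3-C2 drops to a single bond, and C4-N5 drops to a single bond. The product is a ring of five atoms as drawn, with the two nitrogens between C4 and C2. As drawn, from left to right, this step is a 1,3-dipolar cycloaddition of a diazo compound to an alkene.

Where do the structures of the calculation come from? The saddle point and the minima on both sides were optimised at B3LYP-D3(BJ)/def2-SVP, and every other level here is a single point on those geometries. At the saddle point the reacting atoms form a ring of five atoms.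

How high does that saddle point stand? Energies are given in electronic energy at B3LYP-D3(BJ)/def2-SVP in the gas phase and a barrier is counted from the separated molecules, unless something else is named. The calculation gives a barrier of 14.0 kcal/mol in electronic energy above the separated molecules at B3LYP-D3(BJ)/def2-SVP in the gas phase.

What do the other levels give for this same saddle point? A single point with the same functional and another basis set returns a barrier of 12.4 kcal/mol in electronic energy above the separated molecules at B3LYP-D3(BJ)/6-31G(d)//B3LYP-D3(BJ)/def2-SVP in the gas phase. Turning to another functional, next comes a barrier of 16.2 kcal/mol in electronic energy above the separated molecules at M06-2X/6-311+G(d,p)//B3LYP-D3(BJ)/def2-SVP in the gas phase. The remaining single point yields a barrier of 17.2 kcal/mol in electronic energy above the separated molecules at ωB97M-V/def2-TZVP//B3LYP-D3(BJ)/def2-SVP in the gas phase.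

And what of the whole step, from the molecules on the left to the ring on the right? The geometry's own level has a reaction energy that comes to -32.9 kcal/mol in electronic energy between the separate, relaxed molecules of the two sides at B3LYP-D3(BJ)/def2-SVP in the gas phase. The first single point has a reaction energy that comes to -37.1 kcal/mol in electronic energy between the separate, relaxed molecules of the two sides at B3LYP-D3(BJ)/6-31G(d)//B3LYP-D3(BJ)/def2-SVP in the gas phase. Next stands a reaction energy that comes to -39.3 kcal/mol in electronic energy between the separate, relaxed molecules of the two sides at M06-2X/6-311+G(d,p)//B3LYP-D3(BJ)/def2-SVP in the gas phase. The remaining single point has a reaction energy that comes to -40.1 kcal/mol in electronic energy between the separate, relaxed molecules of the two sides at ωB97M-V/def2-TZVP//B3LYP-D3(BJ)/def2-SVP in the gas phase.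

How far does each barrier stand from the one at the level of the geometry? Taking the levels in the same order, from B3LYP-D3(BJ)/def2-SVP to B3LYP-D3(BJ)/6-31G(d)//B3LYP-D3(BJ)/def2-SVP the barrier, counted from the separated molecules, falls by 1.6 kcal/mol; both barriers are in electronic energy in the gas phase. For the next level, from B3LYP-D3(BJ)/def2-SVP to M06-2X/6-311+G(d,p)//B3LYP-D3(BJ)/def2-SVP the barrier, counted from the separated molecules, rises by 2.2 kcal/mol; both barriers are in electronic energy in the gas phase. For the remaining one, from B3LYP-D3(BJ)/def2-SVP to ωB97M-V/def2-TZVP//B3LYP-D3(BJ)/def2-SVP the barrier, counted from the separated molecules, rises by 3.2 kcal/mol; both barriers are in electronic energy in the gas phase.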